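`[BH3-:4][NH3+:9].FC(F)(F)c1ccc(C[CH:7]=[O:8])cc1`

Which bonds have to be made and broken here, among H9, H4, B4, N9, C7 and O8? You read them off the drawing: `[BH3-:4][NH3+:9].FC(F)(F)c1ccc(C[CH:7]=[O:8])cc1>>[BH2:4][NH2:9].FC(F)(F)c1ccc(C[CH2:7][OH:8])cc1`.

As drawn, from left to right, this step is a transfer of two hydrogens from an amine borane to a carbonyl group.

Start on the left. You have `[BH3-:4][NH3+:9]`, the amine borane, with three hydrogens on B4 and three on N9. Among those, H4 is the one on boron that reacts, and H9 is the one on nitrogen that reacts. As drawn, B4 has a formal negative charge and N9 a formal positive charge. What is the partner? It is `[O:8]=[CH:7]Cc1ccc(C(F)(F)F)cc1`, an aldehyde, and its reacting atoms are the carbonyl carbon C7 and the carbonyl oxygen O8. A methylene group links C7 to a benzene ring, and a trifluoromethyl group stands para to that link.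

Now take the hydrogens one at a time. What happens to H9? H9-N9 breaks, and H9-O8 forms. And H4? B4-H4 breaks, and H4-C7 forms. That makes two bonds formed and two broken. What becomes of the carbonyl group? C7-O8 drops to a single bond.

What stands on the right? One product is `[OH:8][CH2:7]Cc1ccc(C(F)(F)F)cc1`, an alcohol, in which O8 is the hydroxyl oxygen and C7 is a methylene carbon carrying the former H4. The other is `[BH2:4][NH2:9]`, drawn with two hydrogens on B4 and two on N9, and with neither atom bearing a formal charge.

Both reaction energies are differences between the separate, relaxed molecules of the two sides, product side less reactant side; the class is one in which two molecules become two others; a single level serves throughout, B3LYP-D3(BJ)/def2-SVP in the gas phase, for geometries and harmonic frequencies too; free energies are for ideal gases at 298.15 K, each species at 1 atm. This step has an electronic reaction energy of -24.0 kcal/mol; in free energy it stands at -21.6 kcal/mol: a correction of +2.4 kcal/mol. By itself the entropy term is +0.6 kcal/mol: no molecule is gained or lost, so little free motion is traded for vibration or back; the remaining +1.8 kcal/mol of the correction comes from zero-point energy and thermal enthalpy. Across all classes, over 2,071 computed steps in which two molecules become two others (none larger than 23 non-hydrogen atoms), the middle one of the corrections is +1.9 kcal/mol; four in five stay between +0.1 kcal/mol and +3.7 kcal/mol; so a step of no known class is estimated by its electronic reaction energy plus 1.9 kcal/mol, with 1.8 kcal/mol as the margin. A step run backwards has the opposite correction, though, so that estimate holds only for steps like those counted. Narrowed to this class (296 counted steps) the median correction is +2.2 kcal/mol and four in five fall between +1.1 kcal/mol and +2.9 kcal/mol; this step's own correction lies inside that range. Knowing the class sharpens the estimate: add 2.2 kcal/mol to the electronic reaction energy of a further step to reach the one in free energy, margin 1.1 kcal/mol (how far that range reaches from its median); the margins told here describe the correction's spread, not the reaction energy's accuracy. Here the rule by the count of molecules yields -22.1 kcal/mol and the calculation -21.6 kcal/mol: a gap of 0.5 kcal/mol, inside that rule's margin of 1.8 kcal/mol. By the class's rule the estimate is -24.0 kcal/mol plus 2.2 kcal/mol, or -21.8 kcal/mol: a gap of 0.2 kcal/mol to the computed -21.6 kcal/mol, inside that rule's margin of 1.1 kcal/mol; here the class's rule comes nearer.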